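Two bonds have to be made in `CO/[CH:5]=[CH:4]/[CH:8]=[CH2:3].O=C(C1CC1)[CH:6]=[CH2:7]>>CO[C@@H:5]1[CH:4]=[CH:8][CH2:3][CH2:7][C@H:6]1C(=O)C1CC1`, and they are C3-C7 and C5-C6. Let us walk round the drawing. C3 is the methylene end of the four-carbon chain that carries the methoxy group on C5, and C7 is the methylene end of the alkene whose C6 carries the cyclopropyl ketone. None of the drawn bonds breaks outright, but the double bonds have to shift. C4-C5 drops to a single bond, C3-C8 drops to a single bond and C7-C6 drops to a single bond, while C8-C4 rises to a double bond. Read round the product, C5, C4, C8, C3, C7 and C6 make a ring of six atoms, with the methoxy group on C5 and the ketone on C6. As drawn, from left to right, this step is a Diels-Alder reaction. The transition state we have on the board is exo, with the ketone's carbonyl group s-cis to the C7-C6 double bond.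

How high is its barrier? And when somebody quotes a barrier for this same saddle point, does the number stay put if the energies come from another level on the same structures? For what follows, unless something else is named, an energy here is an electronic energy at ωB97M-V/def2-TZVP on geometries from B3LYP-D3(BJ)/def2-SVP in the gas phase and a barrier is counted from the separated molecules. The calculation gives this step a 16.5 kcal/mol barrier above the separated molecules, in electronic energy at ωB97M-V/def2-TZVP//B3LYP-D3(BJ)/def2-SVP in the gas phase.

Now we keep the structures and change only the level of the energy. Level after level on the same structures (the saddle point and the minima on both sides, from B3LYP-D3(BJ)/def2-SVP), the barrier in electronic energy above the separated molecules in the gas phase reads 9.4 kcal/mol at B3LYP-D3(BJ)/def2-SVP, 19.7 kcal/mol at B3LYP/6-31G(d), 8.6 kcal/mol at B3LYP-D3(BJ)/6-31G(d) and 16.5 kcal/mol at ωB97M-V/def2-TZVP. What does each change do against the level that produced the geometries? We take the shifts one at a time. Set against B3LYP-D3(BJ)/def2-SVP, B3LYP/6-31G(d)//B3LYP-D3(BJ)/def2-SVP raises the barrier, counted from the separated molecules, by 10.3 kcal/mol; both barriers are in electronic energy in the gas phase. Next, set against B3LYP-D3(BJ)/def2-SVP, B3LYP-D3(BJ)/6-31G(d)//B3LYP-D3(BJ)/def2-SVP moves the barrier, counted from the separated molecules, by 0.8 kcal/mol: the two values count as about the same; both barriers are in electronic energy in the gas phase.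

That leaves the other end of the path, where the ring is closed. The step has a reaction energy of -37.1 kcal/mol between the minima at the two ends of the path, in electronic energy at B3LYP-D3(BJ)/def2-SVP in the gas phase. The step has a reaction energy of -41.9 kcal/mol between the minima at the two ends of the path, in electronic energy at ωB97M-V/def2-TZVP//B3LYP-D3(BJ)/def2-SVP in the gas phase.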